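`F[C@@H:5]([CH:1]=[CH2:4])[CH2:2][C:8](Cl)=[CH2:3]`

Fluorine sits on C5 and chlorine on C8 in the step drawn as `F[C@@H:5]([CH:1]=[CH2:4])[CH2:2][C:8](Cl)=[CH2:3]>>F/[CH:5]=[CH:1]/[CH2:4][CH2:3][C:8](Cl)=[CH2:2]`. C5 also carries the vinyl group built from C1 and C4, and it is joined to the methylene carbon C2. C8 is joined to C2 and carries a double bond to C3.

As drawn, from left to right, this step is a Cope rearrangement.

Which bonds change? C4-C3 forms as a new bond and C5-C2 breaks. C1-C5 rises to a double bond, and so does C2-C8. C4-C1 and C8-C3 each drop to a single bond. The transition state is a boat: the reacting atoms form a ring of six atoms, laid out roughly as in the boat form of cyclohexane.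

What barrier should such a step have? The forecaster reasoned that a boat should cost more than a chair would. It reasoned that fluorine on C5 should slightly weaken the breaking bond. It thought that chlorine on C8 should stabilise radical-like character there and lower the barrier a little further. The forecaster concluded that the barrier should lie somewhat below that of the bare hydrocarbon boat.

Which way should the energy of the step go? The forecaster reasoned that an internal trans-disubstituted alkene should be worth some stabilisation over a monosubstituted terminal one. It judged that moving fluorine from a saturated carbon onto an alkene carbon should cost a little. The forecaster concluded that the step should run mildly downhill.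

How high is the climb? For all that comes next, unless something else is named, an energy here is an electronic energy at ωB97M-V/def2-TZVP on geometries from B3LYP-D3(BJ)/def2-SVP in the gas phase and a barrier is counted from the reactant at its lowest located minimum. The calculation gives a 45.6 kcal/mol barrier at ωB97M-V/def2-TZVP//B3LYP-D3(BJ)/def2-SVP in the gas phase, in electronic energy, above the reactant at its lowest located minimum. The blind forecast of 39.0 kcal/mol for the barrier in electronic energy above the reactant at its lowest located minimum at ωB97M-V/def2-TZVP//B3LYP-D3(BJ)/def2-SVP in the gas phase turned out 6.6 kcal/mol too low.

Where does the count start? The path itself begins at a minimum of its own. The saddle point carries a 43.5 kcal/mol barrier at ωB97M-V/def2-TZVP//B3LYP-D3(BJ)/def2-SVP in the gas phase, in electronic energy, above the minimum at the reactant end of the path.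

What does the choice of level do? Level after level on the same structures (the saddle point and the minima on both sides, from B3LYP-D3(BJ)/def2-SVP), the barrier in electronic energy above the reactant at its lowest located minimum in the gas phase reads 39.3 kcal/mol at B3LYP-D3(BJ)/def2-SVP, 38.8 kcal/mol at B3LYP-D3(BJ)/def2-TZVP, 43.5 kcal/mol at M06-2X/6-31G(d), 45.4 kcal/mol at ωB97X-D/def2-TZVP and 45.6 kcal/mol at ωB97M-V/def2-TZVP. Each level can be set beside the one that produced the geometries. Set against B3LYP-D3(BJ)/def2-SVP, B3LYP-D3(BJ)/def2-TZVP//B3LYP-D3(BJ)/def2-SVP moves the barrier, counted from the reactant at its lowest located minimum, by 0.5 kcal/mol: the two values count as about the same; both barriers are in electronic energy in the gas phase. Set against B3LYP-D3(BJ)/def2-SVP, M06-2X/6-31G(d)//B3LYP-D3(BJ)/def2-SVP raises the barrier, counted from the reactant at its lowest located minimum, by 4.2 kcal/mol; both barriers are in electronic energy in the gas phase. Set against B3LYP-D3(BJ)/def2-SVP, ωB97X-D/def2-TZVP//B3LYP-D3(BJ)/def2-SVP raises the barrier, counted from the reactant at its lowest located minimum, by 6.1 kcal/mol; both barriers are in electronic energy in the gas phase.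

What does a surrounding continuum do? Four settings answer this, taken in two pairs. The barrier, counted from the reactant at its lowest located minimum, moves by 0.8 kcal/mol on the way from the gas phase into a conductor-like polarizable continuum model of acetonitrile, at B3LYP-D3(BJ)/def2-SVP, in electronic energy: the two values count as about the same, and the barrier, counted from the reactant at its lowest located minimum, moves by 0.9 kcal/mol on the way from the gas phase into the SMD (solvation model based on density) continuum model of acetonitrile, at B3LYP-D3(BJ)/def2-SVP, in electronic energy: the two values count as about the same. The barrier, counted from the reactant at its lowest located minimum, moves by 0.4 kcal/mol on the way from the gas phase into a conductor-like polarizable continuum model of toluene, at B3LYP-D3(BJ)/def2-SVP, in electronic energy: the two values count as about the same, and the barrier, counted from the reactant at its lowest located minimum, moves by 0.3 kcal/mol on the way from the gas phase into the SMD (solvation model based on density) continuum model of toluene, at B3LYP-D3(BJ)/def2-SVP, in electronic energy: the two values count as about the same.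

Where does the step lead? The path closes with a reaction energy of 0.4 kcal/mol at ωB97M-V/def2-TZVP//B3LYP-D3(BJ)/def2-SVP in the gas phase, in electronic energy, between the minima at the two ends of the path. A second count gives a reaction energy of 0.6 kcal/mol at ωB97M-V/def2-TZVP//B3LYP-D3(BJ)/def2-SVP in the gas phase, in electronic energy, between the reactant and the product, each at its lowest located minimum. A third count gives a reaction energy of -0.9 kcal/mol at B3LYP-D3(BJ)/def2-SVP in the gas phase, in electronic energy, between the minima at the two ends of the path. The blind forecast of -3.0 kcal/mol for the reaction energy in electronic energy between the reactant and the product, each at its lowest located minimum at ωB97M-V/def2-TZVP//B3LYP-D3(BJ)/def2-SVP in the gas phase turned out 3.6 kcal/mol too low.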